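`[H]/N=C(/C)C#[C:8][CH2:6][NH2:1]`

Which bonds change, and between which named atoms, when this open-chain amine splits into two molecules in a single step? The amino nitrogen N1 and the alkyne carbon C8 both sit on the methylene carbon C6, which also carries H6 and one further hydrogen; the triple bond joins C8 to the other alkyne carbon, which is attached to a carbon that bears a methyl group and an imine nitrogen with its hydrogen. The reaction as drawn is `[H]/N=C(/C)C#[C:8][CH2:6][NH2:1]>>[NH2+:1]=[CH-:6].[H]/N=C(/C)C#[CH:8]`. The class of this step gathers steps that start from one molecule, drawn from two public data sets and recomputed alike, in each of which, as here, a carbon-hydrogen bond forms, a carbon-carbon bond breaks, a carbon-hydrogen bond breaks and a carbon-nitrogen single bond becomes a double bond. Of a structure only the changing bonds, and which of them have an atom in common, decide on membership; 10 non-hydrogen atoms is the largest member's size. In the reactant `[H]/N=C(/C)C#[C:8][CH2:6][NH2:1]`, C6 is the atom at which most of the changes meet. Hydrogen H6 passes from C6 to C8: C6-H6 breaks and C8-H6 forms. C6-C8 breaks in the same step, and this bond is the only link between the two product fragments. C6-N1 rises to a double bond. At the saddle point three of the four named atoms form a ring, and the other labelled atom lies outside it. In the product `[CH-:6]=[NH2+:1]`, C6 now bears one hydrogen and a formal negative charge, while N1 bears two hydrogens and a formal positive charge. The product `[H]/N=C(/C)C#[CH:8]` is a terminal alkyne with the former H6 on C8. Barriers from the minimum at the reactant end of the path, in electronic energy, in the gas phase, on geometries optimised at B3LYP-D3(BJ)/def2-SVP. Between M06-2X/def2-TZVP and ωB97M-V/def2-TZVP this step's barrier moves by -1.6 kcal/mol: from 80.0 kcal/mol to 78.4 kcal/mol. Its class, 94 steps computed alike, has a median of -0.3 kcal/mol for that change, with eight of ten from -1.1 kcal/mol to +1.1 kcal/mol: this step lies under the lower end of that span. The class's median move is small, -0.3 kcal/mol, so it is the allowance that counts; for a next step computed alike expect the barrier at ωB97M-V/def2-TZVP within 1.4 kcal/mol of its barrier at M06-2X/def2-TZVP plus the class's median: in the class itself that held for eight of ten or more of the steps. This step's own barriers, 80.0 kcal/mol at M06-2X/def2-TZVP and 78.4 kcal/mol at ωB97M-V/def2-TZVP, differ by 1.6 kcal/mol; the class's median added gives a sum of 79.7 kcal/mol, 1.3 kcal/mol away: within the allowance; the allowance is the greater distance from the median to an end of the span, so a step past the end nearer the median may still lie within it. The 94 steps counted include this step.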